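Student: Which bonds change in this step, and where on its path does the transition state lie?

Tutor: Let us begin with the drawing and read it atom by atom: `COC(=O)[N:4]=[N+:2]=[N-:9].COB(OC)/[CH:3]=[CH:8]/C>>COB(OC)[C@@H:3]1[N:9]=[N:2][N:4](C(=O)OC)[C@H:8]1C`. The step drawn here, read from left to right, is a 1,3-dipolar cycloaddition of an azide to an alkene. Partner A is `COC(=O)[N:4]=[N+:2]=[N-:9]`, which bears N2, N4 and N9, and partner B is `C/[CH:8]=[CH:3]/B(OC)OC`, which bears C3 and C8. On partner A, N4 carries the methoxycarbonyl group and is joined to N2, which is joined to the end atom N9. On partner B, C3 carries the boron atom with its two methoxy groups, C8 carries a methyl group, and a double bond joins C3 to C8.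

Now compare the two sides. N4-C8 and N9-C3 are the two new bonds, and the five atoms N4, N2, N9, C3 and C8 make up the ring of the product. The C8-C3 bond drops to a single bond, and N4-N2 drops to a single bond as well. That leaves questions open. How long are the new bonds at the transition state? Which partner gives electrons? What does it cost to bend each partner into shape, and where does the step end?

Take the geometry now. The optimised structure has lengths of 2.16 Å for N4-C8 and 2.22 Å for N9-C3 at the transition state, and the reacting atoms form a ring of five atoms there. For scale, the finished ring has N4-C8 measuring 1.48 Å at the product end of the path and N9-C3 measuring 1.49 Å.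

A second yardstick helps here: the bond orders are of Wiberg's kind, in the IAO basis and the charges are IAO charges, at B3LYP-D3(BJ)/def2-SVP. How far has each new bond come? Judged by bond order, the bond order of N4-C8 at the transition state, 0.29, and that of N9-C3, 0.32, are about the same. N4-C8 stands at 31% of its change in bond order at the transition state, and N9-C3 stands at 33% of its change in bond order. What of the bonds already in place? The transition state shows an N4-N2 bond order of 1.35, a C8-C3 bond order of 1.50 and an N2-N9 bond order of 2.14. Where on the path does this place the transition state? This is an early transition state, and along the path the bonds change in one stage.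

Which partner gives electrons as the ring starts to close? Partner B has given up 0.11 e of charge at the transition state, and partner A has taken up 0.11 e of charge at the transition state. The frontier orbitals bear on this as well: the gap from the HOMO of partner B to the LUMO of partner A at B3LYP-D3(BJ)/def2-SVP, 5.4 eV, is smaller than the gap from the HOMO of partner A to the LUMO of partner B at B3LYP-D3(BJ)/def2-SVP, 7.7 eV.

Now the climb itself. Unless the sentence names something else, read every energy as electronic energy at B3LYP-D3(BJ)/def2-TZVP on geometries from B3LYP-D3(BJ)/def2-SVP in the gas phase and every barrier as measured from the separated molecules. How high is the barrier? The calculation gives a barrier of 14.1 kcal/mol at B3LYP-D3(BJ)/def2-TZVP//B3LYP-D3(BJ)/def2-SVP in the gas phase, in electronic energy, above the separated molecules. What does it cost to bend each partner into shape? The 22.7 kcal/mol of electronic energy to distort partner A, the 5.3 kcal/mol of electronic energy to distort partner B and the electronic interaction energy of -18.4 kcal/mol between them add up to the barrier of 9.6 kcal/mol in electronic energy above the separated molecules at B3LYP-D3(BJ)/def2-SVP in the gas phase. Where does the step end? Past the transition state comes a -22.0 kcal/mol reaction energy at B3LYP-D3(BJ)/def2-TZVP//B3LYP-D3(BJ)/def2-SVP in the gas phase, in electronic energy, between the separate, relaxed molecules of the two sides. For steps of this kind the more reliable ωB97M-V/def2-TZVP puts the reaction energy about 10 kcal/mol lower than B3LYP-D3(BJ)/def2-TZVP does, which would make it about -32 kcal/mol for this step. ωB97M-V/def2-TZVP also gives this step a barrier of 17.1 kcal/mol.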